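Let us begin with the ring of atoms in which the bonds change. We write the step on the board with labels on the reacting atoms: `CC[CH:7]=[N+:3]=[N-:5].CCC[C:8]#[N:1]>>CCC[C:8]1=[N:1][N:5]=[N:3][C@H:7]1CC`. On the left, C7 carries an ethyl group and one hydrogen and is joined to N3, and N3 is joined to the terminal nitrogen N5. N3 bears the plus charge and N5 the minus charge. In the other molecule, C8 carries a propyl group and is joined to N1 by a triple bond. At the saddle point the reacting atoms form a ring of five atoms: C7, N3, N5, N1 and C8.

Two bonds form, C7-C8 and N5-N1. C7-N3 drops to a single bond. C8-N1 is drawn triple on the left and double on the right. The product has no formal charges left. As drawn, from left to right, this step is a 1,3-dipolar cycloaddition of a diazo compound to a cyano group.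

We find the saddle point and the minima on both sides at B3LYP-D3(BJ)/def2-SVP, and every other level is a single point on those geometries. Now the open questions. How high is the saddle point at each level? How far does that number differ from one level to another? Unless something else is named, barriers are counted from the separated molecules and given in electronic energy, in the gas phase, at B3LYP-D3(BJ)/def2-SVP.

We take the shifts first, one functional after another, and give each level its own column on the board. In the first column, going from B3LYP-D3(BJ)/def2-SVP to M06-2X/6-311+G(d,p)//B3LYP-D3(BJ)/def2-SVP, in electronic energy in the gas phase, raises the barrier, counted from the separated molecules, by 3.7 kcal/mol. In the second column, going from B3LYP-D3(BJ)/def2-SVP to PBE0-D3(BJ)/def2-TZVP//B3LYP-D3(BJ)/def2-SVP, in electronic energy in the gas phase, moves the barrier, counted from the separated molecules, by 0.8 kcal/mol: the two values count as about the same. The third column holds the next entry: going from B3LYP-D3(BJ)/def2-SVP to ωB97X-D/6-311+G(d,p)//B3LYP-D3(BJ)/def2-SVP, in electronic energy in the gas phase, raises the barrier, counted from the separated molecules, by 3.1 kcal/mol. The fourth column keeps that name and changes the basis set: going from B3LYP-D3(BJ)/def2-SVP to ωB97X-D/def2-TZVP//B3LYP-D3(BJ)/def2-SVP, in electronic energy in the gas phase, raises the barrier, counted from the separated molecules, by 4.9 kcal/mol.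

With the shifts written down, we turn to the barriers themselves and keep the same order of columns. The geometry's own level comes at the head of the board, where the calculation gives a barrier of 17.0 kcal/mol above the separated molecules, in electronic energy at B3LYP-D3(BJ)/def2-SVP in the gas phase. Under the first column we write a barrier of 20.7 kcal/mol above the separated molecules, in electronic energy at M06-2X/6-311+G(d,p)//B3LYP-D3(BJ)/def2-SVP in the gas phase. Under the second goes a barrier of 17.8 kcal/mol above the separated molecules, in electronic energy at PBE0-D3(BJ)/def2-TZVP//B3LYP-D3(BJ)/def2-SVP in the gas phase. The third column carries a barrier of 20.1 kcal/mol above the separated molecules, in electronic energy at ωB97X-D/6-311+G(d,p)//B3LYP-D3(BJ)/def2-SVP in the gas phase. The fourth column carries a barrier of 21.9 kcal/mol above the separated molecules, in electronic energy at ωB97X-D/def2-TZVP//B3LYP-D3(BJ)/def2-SVP in the gas phase.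

One row is still empty on the board: what separates the two ends of the step at each level? We start again at the head, with a reaction energy of -13.2 kcal/mol between the separate, relaxed molecules of the two sides, in electronic energy at B3LYP-D3(BJ)/def2-SVP in the gas phase. The first column takes a reaction energy of -13.0 kcal/mol between the separate, relaxed molecules of the two sides, in electronic energy at M06-2X/6-311+G(d,p)//B3LYP-D3(BJ)/def2-SVP in the gas phase. The second takes a reaction energy of -19.0 kcal/mol between the separate, relaxed molecules of the two sides, in electronic energy at PBE0-D3(BJ)/def2-TZVP//B3LYP-D3(BJ)/def2-SVP in the gas phase. In the third we enter a reaction energy of -16.0 kcal/mol between the separate, relaxed molecules of the two sides, in electronic energy at ωB97X-D/6-311+G(d,p)//B3LYP-D3(BJ)/def2-SVP in the gas phase. The row closes with a reaction energy of -14.8 kcal/mol between the separate, relaxed molecules of the two sides, in electronic energy at ωB97X-D/def2-TZVP//B3LYP-D3(BJ)/def2-SVP in the gas phase.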